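In `C=[C:6]1[C:3](=O)[O:8][C:9]1=O>>C=[C:6]=[C:3]=O.O=[C:9]=[O:8]`, what becomes of the bonds C9-C6, C3-O8, C3-C6 and C9-O8, and what does the step cost? In this step a carbon-carbon bond breaks, a carbon-oxygen bond breaks, a carbon-carbon single bond becomes a double bond and a carbon-oxygen single bond becomes a double bond; the steps of its class, steps that start from one molecule, taken from two public data sets and computed anew, all share this pattern of bonds between the same elements. Of a structure only the changing bonds, and which of them have an atom in common, decide on membership; 9 non-hydrogen atoms is the largest member's size.

The reactant is one molecule, a four-membered cyclic anhydride. Its ring runs from C6 to C3, on to O8, on to C9 and back to C6. O8 is the ring oxygen, bonded to the two carbonyl carbons C3 and C9, and each of these carbons carries a carbonyl oxygen outside the ring. C6 stands between the same two carbons and carries a methylene end through a double bond outside the ring. C9-C6 breaks and C3-O8 breaks; these two bonds share no atom. The other two ring bonds, C3-C6 and C9-O8, each rise to a double bond. At the saddle point the reacting atoms form a ring of four atoms. The products are two molecules with no ring. One is carbon dioxide, where C9 now bears double bonds to O8 and to its carbonyl oxygen. The other is a chain of cumulated double bonds, in which C6 and C3 each bear two double bonds, C6 to the methylene end and to C3, and C3 to C6 and to its carbonyl oxygen.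

The two barriers told here count from the minimum at the reactant end of the path; in this class one molecule passes through the saddle point; all at B3LYP-D3(BJ)/def2-SVP, geometries and harmonic frequencies too, as an ideal gas at 298.15 K and 1 atm. From electronic to Gibbs free energy a barrier adds three changes: zero-point energy, thermal enthalpy, and entropy times minus the temperature. -3.2 kcal/mol: that is the correction of this step, whose barrier is 31.6 kcal/mol in electronic energy and 28.4 kcal/mol in free energy. A lone molecule gives up neither its translation nor much of its rotation on the way up, so the entropy term stays small: -1.4 kcal/mol. Four in five of 90 counted steps of the class show a correction from -4.6 kcal/mol to -2.7 kcal/mol, median -3.5 kcal/mol; this step's correction lies inside that range. An estimate for a further step of the class: its electronic barrier with 3.5 kcal/mol taken off, give or take 1.1 kcal/mol; at least four counted steps in five bear that out. Tried on this step: 31.6 kcal/mol with 3.5 kcal/mol taken off comes to 28.1 kcal/mol; the calculation gives 28.4 kcal/mol: 0.3 kcal/mol off, inside the margin.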